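What has to be paid before the carbonyl group of a ketone gives up its double bond to a new ring? The step in question is `O=C1CC[N+:3](=[CH2:5])[N-:8]1.C[C:1](CC(F)(F)F)=[O:9]>>C[C@@:1]1(CC(F)(F)F)[N:8]2C(=O)CC[N:3]2[CH2:5][O:9]1`. As drawn, from left to right, this step is a 1,3-dipolar cycloaddition of an azomethine imine to a carbonyl group. Partner A is `[CH2:5]=[N+:3]1CCC(=O)[N-:8]1`, which bears N3, C5 and N8, and partner B is `C[C:1](=[O:9])CC(F)(F)F`, which bears C1 and O9.

Start with the drawing. Partner A is a five-membered ring. In it, N3 carries the formal positive charge and a double bond to the methylene end C5, while N8 carries the formal negative charge and is bonded to the ring's carbonyl carbon. Partner B is a ketone: C1 bears a methyl group and a methylene group that holds the trifluoromethyl group, and O9 is its carbonyl oxygen. In the product, C5-O9 forms, N8-C1 forms, and a new ring closes. C5-N3 drops to a single bond, and O9-C1 drops to a single bond.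

Three things remain open. How far have the new bonds come at the top of the path? Which partner hands over electrons? And what does the whole step cost?

Begin with distances. The optimised saddle point has 1.88 Å for C5-O9 and 1.99 Å for N8-C1 at the transition state. Beside these lengths stand C5-O9 at 1.42 Å at the product end of the path and N8-C1 at 1.48 Å. Bond order is a second measure, and here the charges are IAO charges and the bond orders are of Wiberg's kind, in the IAO basis, at B3LYP-D3(BJ)/def2-SVP. The bond order of C5-O9 at the transition state, 0.44, and that of N8-C1, 0.45, are about the same. The two bonds drawn double in the reactants stand at C5-N3 with a bond order of 1.40 at the transition state and O9-C1 with a bond order of 1.36. How much of the road to the product does that make? C5-O9 has covered 45% of the way to its product bond order at the transition state, and N8-C1 has covered 47% of the way to its product bond order. At the transition state, N8-C1 and C5-O9 are about equally far along. As for the position on the path, this is a central transition state, and the path has a single stage. The transition state has the exo shape.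

Now the electrons: which way do they go between the partners? Partner A has given up 0.13 e of charge at the transition state, and partner B has taken up 0.13 e of charge at the transition state. The frontier orbitals can be put the same question: the gap from the HOMO of partner A to the LUMO of partner B at B3LYP-D3(BJ)/def2-SVP, 5.2 eV, is smaller than the gap from the HOMO of partner B to the LUMO of partner A at B3LYP-D3(BJ)/def2-SVP, 5.7 eV.

The remaining questions concern energy. For the energies, unless something else is named, barriers are counted from the separated molecules and given in free energy (low modes after Grimme, 1 M), in the gas phase, at ωB97M-V/def2-TZVP//B3LYP-D3(BJ)/def2-SVP. What does it take to bend each partner into its shape at the saddle point? The electronic distortion energy of partner A at B3LYP-D3(BJ)/def2-SVP in the gas phase, 19.4 kcal/mol, is larger than that of partner B, 17.1 kcal/mol. Set against that stands an electronic interaction energy of -35.9 kcal/mol between the two distorted partners at the transition state at B3LYP-D3(BJ)/def2-SVP in the gas phase.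

Back to the opening question: how high is the step? The path carries a barrier that comes to 19.0 kcal/mol in free energy (low modes after Grimme, 1 M) above the separated molecules at ωB97M-V/def2-TZVP//B3LYP-D3(BJ)/def2-SVP in the gas phase. And where does it end? The step closes with a reaction energy of -8.3 kcal/mol in free energy (low modes after Grimme, 1 M) between the separate, relaxed molecules of the two sides at ωB97M-V/def2-TZVP//B3LYP-D3(BJ)/def2-SVP in the gas phase.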